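Before a barrier is named, what actually changes here? The reactant `CC(C)(C)[c:4]1o[cH:8][c:2](N)[cH:7]1` is a five-membered ring of four carbon atoms and one oxygen atom. C4 carries the tert-butyl group and C2 the amino group, while C7 and C8 carry one hydrogen apiece. The oxygen atom is joined to C4 and to C8. In the product `CC(C)(C)[C:4]12O[CH:8]1[C:2](N)=[CH:7]2` C4-C8 forms, across the ring, so C4, C8 and the oxygen atom now make a three-membered ring, and C4, C7, C2 and C8 a four-membered one. The drawings also show that C4-C7 drops to a single bond, C2-C7 rises to a double bond, and C2-C8 drops to a single bond. Nothing breaks outright; the whole reaction is written `CC(C)(C)[c:4]1o[cH:8][c:2](N)[cH:7]1>>CC(C)(C)[C:4]12O[CH:8]1[C:2](N)=[CH:7]2`.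

Which other reactions change the same bonds, and what else may be taken over from them?

The class is defined by the bonds that form and change their bond order (C4-C8 forms, and C4-C7 and C2-C7 and C2-C8 change their bond order), by one reactant molecule and by the RGD1 data set, computed anew at B3LYP-D3(BJ)/def2-SVP; nothing else is shared by rule. The numbers of the class are counted over the 39 reactions of this class from the RGD1 data set that we have computed anew, each with a path of our own that joins its two ends.

A sceptic asks next what a number borrowed from such a collection is worth, and that question needs a convention for the energies: barriers are counted from the minimum at the reactant end of the path; unless something else is named they are given in electronic energy, in the gas phase, at ωB97M-V/def2-TZVP//B3LYP-D3(BJ)/def2-SVP. How close does the card come when it is tried on its own members? The test yields a mean absolute error of 5.7 kcal/mol for the card's own estimate of the barrier in electronic energy (the median of the other members), each member left out in turn.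

With that figure in mind, where does the collection lie? Its anchor is a median barrier of the class of 86.2 kcal/mol in electronic energy above the minimum at the reactant end of the path. Toward the bottom of the spread stands a 10th-percentile barrier of the class of 75.5 kcal/mol. The energy between the two ends of the path is also counted, and there the card has a median reaction energy of the class of 57.2 kcal/mol in electronic energy.

What does this say for the present molecule before its own saddle point is consulted? For this reaction, the class card's estimate of 86.1 kcal/mol for the barrier in electronic energy above the minimum at the reactant end of the path at ωB97M-V/def2-TZVP//B3LYP-D3(BJ)/def2-SVP in the gas phase, made without this reaction, came out 3.8 kcal/mol too low.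

What is the value against which that estimate was held? The path computed for this reaction has a barrier of 89.9 kcal/mol in electronic energy above the minimum at the reactant end of the path at ωB97M-V/def2-TZVP//B3LYP-D3(BJ)/def2-SVP in the gas phase. Across the step, the same path has a reaction energy of 56.0 kcal/mol in electronic energy between the minima at the two ends of the path at ωB97M-V/def2-TZVP//B3LYP-D3(BJ)/def2-SVP in the gas phase.

Where along the path does the saddle point sit? On that point, this is an early transition state.

The remaining question is one of geometry. How long is the new bond at the moment of the crossing, where C4 and C8 form a ring of three atoms with the spectator oxygen atom, while the changing bonds make the larger ring of C4, C7, C2 and C8? Among the members, the calculations yield a median C4-C8 length of 1.86 Å at the transition states of the class, flanked by a 10th-percentile C4-C8 length of 1.82 Å and a 90th-percentile C4-C8 length of 1.94 Å. Can a length be borrowed in the same way as a barrier? Here, the class card's estimate of 1.86 Å for C4-C8 at the transition state, made without this reaction, came out 0.10 Å too short. The optimised saddle point of this reaction itself has C4-C8 measuring 1.96 Å at the transition state.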